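In `C1C[C@@H](C[C@H]2[C@@H]1CC[N:7]2C)OCc1ccccc1.[Br:6][CH2:3]C=C>>C=C[CH2:3][N@+:7]1(C)CC[C@@H]2CC[C@H](OCc3ccccc3)C[C@@H]21.[Br-:6]`, the bond to be made is N7-C3 and the bond to be broken is C3-Br6. The substrate is a fused bicycle of a five-membered and a six-membered ring, and the six-membered ring carries a benzyloxy group. N7 bears a methyl group and two ring carbons. C3 is the methylene carbon of the allyl bromide. In the product, N7 has C3 as a fourth carbon neighbour and a formal positive charge, and Br6 stands apart as bromide. The step is a substitution of halide by a tertiary amine. How high is the barrier of this step? How does its value depend on the kind of energy, and from which zero is it counted? All the numbers below belong to one and the same saddle point.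

For what comes next, energies are gas-phase electronic energy, counted from the separate molecules, where nothing else is named. The source of the structures and energies is OrbMol v2, which is a neural network potential. The computation yields a 17.3 kcal/mol barrier in electronic energy above the separated molecules. Free energy is the next kind of energy to consider. In the treatment of low modes after Grimme, the entropy of each vibration lies between that of a harmonic oscillator and that of a free rotor, and the softer the vibration, the closer it comes to the rotor, while zero-point energy and enthalpy stay harmonic. Free energy (298 K, 1 atm, Grimme's treatment of low modes) in place of electronic energy lifts the barrier counted from the separated molecules by 15.4 kcal/mol. The saddle point then stands at a 32.7 kcal/mol barrier in free energy above the isolated molecules. One starting conformer lies behind the barrier.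

From where is the barrier counted? Beside the separate molecules, the two partners in contact offer a second zero. The electronic barrier is 8.1 kcal/mol higher from the partners' complex than from the separate molecules. The saddle point then stands at a 25.4 kcal/mol barrier in electronic energy above the partners' complex. Beside it stands a 26.8 kcal/mol barrier in free energy above the partners' complex. The potential approximates ωB97M-V/def2-TZVPD.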